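`C[BH-:5](C)[O+:7]=[CH:1]C1CC1`

Two methyl groups and the hydrogen H5 sit on boron B5, and a cyclopropyl ring sits on C1, in `C[BH-:5](C)[O+:7]=[CH:1]C1CC1>>C[B:5](C)[O:7][CH2:1]C1CC1`. The cyclopropyl ring has three carbon atoms. Besides that ring, C1 carries one hydrogen of its own and a double bond to O7. O7 is bonded to B5 as well, with a formal plus charge on O7 and a formal minus charge on B5, and the molecule as a whole is neutral. Note to self on what the reactant is: cyclopropanecarbaldehyde with dimethylborane attached through the aldehyde oxygen. B5 and C1 are both bonded to O7: H5 moves between two neighbours of one oxygen. In this step H5-C1 forms, B5-H5 breaks, and C1-O7 drops to a single bond. In the product, C1 is a methylene carbon with two hydrogens, B5 bears no hydrogen, and both formal charges are gone. For this reaction's class there is a card (a summary in numbers, counted over reactions of one class), made from 33 reactions that we computed ourselves; as drawn, each is a hydride shift from boron to carbon in the Lewis adduct of a borane and a carbonyl compound; all of them start from the adduct of an aldehyde whose formyl group stands on a saturated carbon or an aromatic ring, or a ketone, and borane or dimethylborane, and have their barrier counted from that adduct, not from the free reactants. All energies here are electronic, at ωB97M-V/def2-TZVP//B3LYP-D3(BJ)/def2-SVP in the gas phase, and a barrier is measured from the minimum at the reactant end of the path. The card's median barrier is 13.2 kcal/mol, and eight of ten of its barriers lie between 10.3 kcal/mol and 14.2 kcal/mol. On its own members, one left out at a time, the card's estimate errs by 1.3 kcal/mol on the mean and stays within two kcal/mol for 82% of them. The other members' median gives this reaction 13.3 kcal/mol. For this reaction the calculation gives a barrier of 12.9 kcal/mol. This reaction's barrier falls inside the span of eight of ten of the card's barriers. By 0.4 kcal/mol the estimate is too high: a miss smaller than the card's mean error, 1.3 kcal/mol. At the saddle point, H5-C1: between 1.92 Å and 2.11 Å in eight of ten of the card's reactions, 1.99 Å by the card's estimate, 1.93 Å in the calculation; B5-H5: between 1.24 Å and 1.26 Å in eight of ten of the card's reactions, 1.25 Å by the card's estimate, 1.26 Å in the calculation.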